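`COC(=O)[C@@:2]12[C@@H](C(N)=O)C[C@@H:9]([CH:4]=[CH:7]1)[O:6][C:5]2=O`

Reading the drawing first. C2 is a quaternary carbon: it carries the ester group, the lactone carbonyl carbon C5, the alkene carbon C7 and the ring carbon that bears the amide group. C9 carries the lactone oxygen O6, the alkene carbon C4 and a ring methylene. C5 keeps its carbonyl oxygen and is bonded to O6, so C5 and O6 form a bridge from C2 to C9.

The step as drawn: `COC(=O)[C@@:2]12[C@@H](C(N)=O)C[C@@H:9]([CH:4]=[CH:7]1)[O:6][C:5]2=O>>COC(=O)[C:2]1=[CH:7][CH:4]=[CH:9]C[C@@H]1C(N)=O.O=[C:5]=[O:6]`

As drawn, from left to right, this step is a retro-Diels-Alder loss of carbon dioxide from the bicyclic adduct of a 2-pyrone and an alkene.

C2-C5 and C9-O6 break. C2-C7 and C4-C9 each rise to a double bond, and C7-C4 drops to a single bond. O6-C5 rises to a double bond in the departing carbon dioxide. The ester group stays on C2, and the amide group stays on its ring neighbour.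

From the structures, the forecaster expected a path of one stage, through a single transition state with both bonds stretching at once to different degrees. It reasoned that C9-O6 should lead and C2-C5 should lag. The forecaster argued that the carbon-oxygen bond was the weaker and more polar of the two. It also thought that the allylic position of C9 would delocalize any developing positive or radical character. The carbon-carbon cleavage at C2 was thought to need the deeper reorganization. The forecaster reasoned that carbon dioxide and the conjugated diene would be a strong driving force, and it concluded that the transition state should be central. The forecaster judged the barrier from the bridgehead bonds, and it thought them well formed.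

From here on, what follows is electronic energy at B3LYP-D3(BJ)/def2-SVP in the gas phase wherever nothing else is named, with each barrier counted from the minimum at the reactant end of the path. Charges are IAO charges and bond orders are Wiberg bond orders in the IAO basis.

The bonds to watch are C2-C5 and C9-O6. 1% into the stretch of the path in which the bonds change, the electronic energy at B3LYP-D3(BJ)/def2-SVP in the gas phase stands at 4.7 kcal/mol above the minimum at the reactant end of the path; C2-C5 is 1.57 Å long (bond order 0.87), C9-O6 is 1.59 Å long (0.81).

Where does the transition state lie? The transition state comes at 50% of the stretch of the path in which the bonds change. The blind forecast that the transition state would be central holds: judged by how far the bond changes have come at the transition state, 54% on average (under 40% early, over 60% late), the transition state is central; the per cent of the stretch says where it lies on the way, which is another measure.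

The climb to that saddle point comes out as a 33.9 kcal/mol barrier in electronic energy above the minimum at the reactant end of the path at ωB97M-V/def2-TZVP//B3LYP-D3(BJ)/def2-SVP in the gas phase. The path itself shows a 26.7 kcal/mol barrier in electronic energy above the minimum at the reactant end of the path at B3LYP-D3(BJ)/def2-SVP in the gas phase. The blind forecast of 31.0 kcal/mol for the barrier in electronic energy above the minimum at the reactant end of the path at B3LYP-D3(BJ)/def2-SVP in the gas phase came out 4.3 kcal/mol too high.

Do the two bonds change together or one after the other? The blind forecast that C9-O6 would change before C2-C5 along the path holds: along the path C9-O6 changes before C2-C5. C9-O6 is half changed at 39% of the stretch of the path in which the bonds change, and C2-C5 is half changed at 55% of that stretch. At the transition state, C2-C5 is less advanced than C9-O6. The blind forecast that the path would run in one stage holds: the path has a single stage.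

Now back to C2-C5 and C9-O6 at the tail of the stretch. 95% into the stretch of the path in which the bonds change, the electronic energy at B3LYP-D3(BJ)/def2-SVP in the gas phase stands at 7.6 kcal/mol above the minimum at the reactant end of the path; C2-C5 is 2.39 Å long (bond order 0.09), C9-O6 is 2.38 Å long (0.03).

The point at 95% of that stretch is not the path's end: its energy stands 22.2 kcal/mol above the minimum at the product end of the path. The calculation gives a -14.6 kcal/mol reaction energy in electronic energy between the minima at the two ends of the path at B3LYP-D3(BJ)/def2-SVP in the gas phase.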